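`C/[N:6]=[C:8](C)/[N:4]=[CH:9]\C`

Which bonds between N6, C8, N4 and C9 have to be made and broken in this step, `C/[N:6]=[C:8](C)/[N:4]=[CH:9]\C>>C[N:6]1[CH:9](C)[N:4]=[C:8]1C`? Its class: steps of two public data sets, computed anew, in which bonds between the same elements form, break and change their order in the same pattern.

One molecule goes in and one comes out, with the same atoms on both sides. The reactant is an open chain with four heavy atoms in a row, N6, C8, N4, C9, and a methyl group on three of them. N6 sits at one end of the chain: it bears a methyl group and is doubly bonded to C8. C8 bears the second methyl group and has a single bond to N4. N4 bears no group of its own; it has that single bond to C8 and a double bond to C9. C9 sits at the other end of the chain and bears a hydrogen and the third methyl group. The structure has no ring and no formal charge, and neither nitrogen carries a hydrogen.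

One bond forms: C9-N6, between the two ends of the chain. No bond breaks as drawn; the other three changes are changes of order. C9-N4 drops to a single bond. C8-N6 drops to a single bond. C8-N4 rises to a double bond. The methyl groups and the hydrogen on C9 stay on the atoms that carry them, and no atom leaves.

New in the product is a four-membered ring, closed by C9-N6, with its one double bond at C8-N4. N6 now bears its methyl group and single bonds to two ring carbons, and C9 has four single bonds, to N6, N4, its hydrogen and its methyl group.

Electronic energies in the gas phase, barriers from the minimum at the reactant end of the path; both levels on geometries from B3LYP-D3(BJ)/def2-SVP. The barrier of this step: 34.2 kcal/mol at B3LYP/def2-SVP; 34.0 kcal/mol at B3LYP-D3(BJ)/def2-SVP; the move, -0.2 kcal/mol. That move has a median of -0.2 kcal/mol in its class (33 steps computed alike) and runs from -0.5 kcal/mol to +0.1 kcal/mol in eight of ten: this step lies inside that span. Between B3LYP/def2-SVP and B3LYP-D3(BJ)/def2-SVP the class's median move is small, -0.2 kcal/mol: on a next step of this class computed alike it is the allowance that counts: 0.3 kcal/mol around the barrier at B3LYP/def2-SVP with the median added, as in eight of ten or more of these steps. On this step itself 34.2 kcal/mol with the median added gives 34.0 kcal/mol, 0.0 kcal/mol from the 34.0 kcal/mol at B3LYP-D3(BJ)/def2-SVP: within that allowance; without the median added the miss is 0.2 kcal/mol; this step is itself among the 33 steps counted.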